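In `Br/[CH:2]=[CH:1]/[CH:6]=[CH2:8].c1coc(C[CH:5]=[O:7])c1>>Br[C@@H:2]1[CH:1]=[CH:6][CH2:8][O:7][C@H:5]1Cc1ccco1`, the bromine stands on C2, one end of a conjugated diene, and C8 at the other end carries only hydrogens. C5 is the carbonyl carbon of an aldehyde, and besides its hydrogen it bears a methylene group joined to a furan ring. O7 is the carbonyl oxygen. Reading the two sides against each other, C2-C5 forms and C8-O7 forms, and a ring of six atoms closes. C1-C6 rises to a double bond, C2-C1 drops to a single bond, C6-C8 drops to a single bond and C5-O7 drops to a single bond. As drawn, from left to right, this step is a hetero-Diels-Alder reaction of a diene with a heterodienophile.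

The forecaster reasoned that the partners were poorly matched electronically. An aldehyde with only an alkyl group on its carbonyl would be weakly activated, and the bromine on C2 would not make the diene strongly nucleophilic. The forecaster expected a barrier above that of an activated carbonyl partner because no catalyst and no strong polarisation were present. The forecaster expected the reaction to release energy, and it reasoned that the strong carbonyl pi bond and the lost diene conjugation would keep that release below that of an all-carbon cycloaddition.

To set a scale for what comes next, unless the sentence names something else, read every energy as electronic energy at ωB97M-V/def2-TZVP on geometries from B3LYP-D3(BJ)/def2-SVP in the gas phase and every barrier as measured from the separated molecules. In the calculation, the exo saddle point, whose reacting atoms form a ring of six atoms, has a barrier that comes to 24.0 kcal/mol in electronic energy above the separated molecules at ωB97M-V/def2-TZVP//B3LYP-D3(BJ)/def2-SVP in the gas phase. The blind forecast of 28.0 kcal/mol for the barrier in electronic energy above the separated molecules at ωB97M-V/def2-TZVP//B3LYP-D3(BJ)/def2-SVP in the gas phase lies 4.0 kcal/mol over the calculated value.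

The same saddle point carries other numbers in other kinds of energy. Zero-point energy enters next, with a barrier that comes to 26.4 kcal/mol in electronic energy with zero-point energy above the separated molecules at ωB97M-V/def2-TZVP//B3LYP-D3(BJ)/def2-SVP in the gas phase. For enthalpy, the path has a barrier that comes to 25.4 kcal/mol in enthalpy above the separated molecules at ωB97M-V/def2-TZVP//B3LYP-D3(BJ)/def2-SVP in the gas phase. Free energy with harmonic modes shows a barrier that comes to 40.2 kcal/mol in free energy (harmonic, 1 atm) above the separated molecules at ωB97M-V/def2-TZVP//B3LYP-D3(BJ)/def2-SVP in the gas phase. With low modes after Grimme, the calculation has a barrier that comes to 41.0 kcal/mol in free energy (low modes after Grimme, 1 atm) above the separated molecules at ωB97M-V/def2-TZVP//B3LYP-D3(BJ)/def2-SVP in the gas phase. A standard state for a dissolved species is the reference concentration at which its free energy is quoted. The molar standard state brings two further values, a barrier that comes to 38.3 kcal/mol in free energy (harmonic, 1 M) above the separated molecules at ωB97M-V/def2-TZVP//B3LYP-D3(BJ)/def2-SVP in the gas phase and a barrier that comes to 39.1 kcal/mol in free energy (low modes after Grimme, 1 M) above the separated molecules at ωB97M-V/def2-TZVP//B3LYP-D3(BJ)/def2-SVP in the gas phase.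

The geometries can stay while the electronic method changes. The barrier in electronic energy above the separated molecules in the gas phase, always with the saddle point and the minima on both sides as optimised at B3LYP-D3(BJ)/def2-SVP, comes to 18.1 kcal/mol at B3LYP-D3(BJ)/def2-SVP, 22.2 kcal/mol at B3LYP-D3(BJ)/def2-TZVP, 20.0 kcal/mol at PBE0-D3(BJ)/def2-TZVP and 24.0 kcal/mol at ωB97M-V/def2-TZVP. Measured against the geometry's own level, the first of the other two shifts is this: going from B3LYP-D3(BJ)/def2-SVP to B3LYP-D3(BJ)/def2-TZVP//B3LYP-D3(BJ)/def2-SVP, in electronic energy in the gas phase, raises the barrier, counted from the separated molecules, by 4.1 kcal/mol. Likewise, going from B3LYP-D3(BJ)/def2-SVP to PBE0-D3(BJ)/def2-TZVP//B3LYP-D3(BJ)/def2-SVP, in electronic energy in the gas phase, raises the barrier, counted from the separated molecules, by 1.9 kcal/mol.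

Continuum solvent enters last. The barrier, counted from the separated molecules, rises by 1.1 kcal/mol on the way from the gas phase into a conductor-like polarizable continuum model of toluene, at B3LYP-D3(BJ)/def2-SVP, in electronic energy. With the second model of that solvent, the barrier, counted from the separated molecules, rises by 1.3 kcal/mol on the way from the gas phase into the SMD (solvation model based on density) continuum model of toluene, at B3LYP-D3(BJ)/def2-SVP, in electronic energy. The barrier, counted from the separated molecules, rises by 2.1 kcal/mol on the way from the gas phase into a conductor-like polarizable continuum model of acetonitrile, at B3LYP-D3(BJ)/def2-SVP, in electronic energy, and the barrier, counted from the separated molecules, rises by 2.1 kcal/mol on the way from the gas phase into the SMD (solvation model based on density) continuum model of acetonitrile, at B3LYP-D3(BJ)/def2-SVP, in electronic energy.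

The step leads on to the ring product. The path ends with a reaction energy that comes to -27.4 kcal/mol in electronic energy between the minima at the two ends of the path at ωB97M-V/def2-TZVP//B3LYP-D3(BJ)/def2-SVP in the gas phase. The geometry's own level has a reaction energy that comes to -24.8 kcal/mol in electronic energy between the minima at the two ends of the path at B3LYP-D3(BJ)/def2-SVP in the gas phase. The two sides show a reaction energy that comes to -30.7 kcal/mol in electronic energy between the separate, relaxed molecules of the two sides at ωB97M-V/def2-TZVP//B3LYP-D3(BJ)/def2-SVP in the gas phase. The blind forecast of -17.0 kcal/mol for the reaction energy in electronic energy between the separate, relaxed molecules of the two sides at ωB97M-V/def2-TZVP//B3LYP-D3(BJ)/def2-SVP in the gas phase lies 13.7 kcal/mol over the calculated value.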